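In the reactant `C[S@@:3](=[O:2])[CH2:6][CH2:4]c1ccc(C#N)cc1`, S3 bears a methyl group, the oxygen O2 through a double bond, and the methylene carbon C6, and it is drawn as a stereocentre. Next to C6 stands C4, a second methylene carbon, which bears H4, one further hydrogen and a benzene ring; that six-membered ring carries a cyano group para to C4. The reaction as drawn is `C[S@@:3](=[O:2])[CH2:6][CH2:4]c1ccc(C#N)cc1>>C[S:3][OH:2].N#Cc1ccc([CH:4]=[CH2:6])cc1`. The step drawn here, read from left to right, is a sulfoxide syn elimination. One neutral molecule enters and two neutral molecules leave. In the reactant, a chain of two carbons links the sulfur to the benzene ring, and the atoms run in the order O2, S3, C6, C4. O2 and C4 share no bond; S3 and C6 lie between them. H4 is the hydrogen that changes partner: H4-C4 breaks and H4-O2 forms. C6-S3 breaks in the same step, and this separates the sulfur fragment from the carbon chain. C4-C6 rises to a double bond, and S3-O2 drops to a single bond. The methyl group on S3, the benzene ring and the cyano group take part in none of these changes, and their bonds stand as drawn on both sides. One product, `C[S:3][OH:2]`, is methanesulfenic acid: S3 now bears the methyl group and O2, and O2 bears the former H4. The other, `[CH2:6]=[CH:4]c1ccc(C#N)cc1`, is para-cyanostyrene: its new feature is the vinyl group, with C4 bearing the ring and one hydrogen, and C6 a methylene end with two hydrogens. Geometries from B3LYP-D3(BJ)/def2-SVP; on them electronic energies in the gas phase, barriers from the reactant at its lowest located minimum. 22.6 kcal/mol at B3LYP-D3(BJ)/def2-SVP, 33.1 kcal/mol at ωB97M-V/def2-TZVP: this step's barrier moves by +10.5 kcal/mol between the two. Among the 60 steps of its class computed alike the median move is +12.1 kcal/mol; between +9.3 kcal/mol and +13.9 kcal/mol lie eight of ten: this step lies inside that span. What to allow for on a next step of this class computed alike: 2.8 kcal/mol around the barrier at B3LYP-D3(BJ)/def2-SVP with the class's median added, as in eight of ten or more of these steps. For this step too the sum came within the allowance: 34.7 kcal/mol, 1.6 kcal/mol from its barrier at ωB97M-V/def2-TZVP; without the median added the miss is 10.5 kcal/mol; this step is itself among the 60 steps counted.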